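The question is what barrier and what transition state belong to the step `CC(=O)[CH:5]=[N+:8]=[N-:4].Fc1cccc(C[C:3]#[CH:1])c1>>CC(=O)[C@H:5]1[N:8]=[N:4][C:3](Cc2cccc(F)c2)=[CH:1]1`.

The forecaster pictured one concerted event on seeing these structures: the three atoms running from C5 through N8 to N4 would add across the triple bond, and both new bonds would form at a single transition state. As drawn, from left to right, this step is a 1,3-dipolar cycloaddition of a diazo compound to an alkyne. Partner A is `CC(=O)[CH:5]=[N+:8]=[N-:4]`, which bears N4, C5 and N8, and partner B is `[CH:1]#[C:3]Cc1cccc(F)c1`, which bears C1 and C3.

The drawing alone fixes the connections. N4 is the terminal nitrogen, N8 is the central one, and an acetyl group sits on C5. C1 is the terminal alkyne carbon and carries a hydrogen, while C3 carries a methylene group that leads to a fluorinated benzene ring. Two bonds form, C5-C1 and N4-C3. C5-N8 drops to a single bond, and the triple bond C1-C3 drops to a double bond. The product ring has five atoms, C5, N8, N4, C3 and C1, with one double bond between N8 and N4 and another between C3 and C1. C5 keeps its hydrogen and its acetyl group.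

The forecaster reasoned that the acetyl group would pull electron density out of the diazo unit and lower its frontier orbitals. It reasoned that the group on C3 would be a weak donor through the alkyne. The forecaster judged C5 to be the most nucleophilic site and C1 the most accessible one. It concluded that C5-C1 should be the more developed bond at the transition state. The nitrogen end N4 was thought to be less nucleophilic, so N4-C3 should lag and stay the longer of the two. The forecaster argued that the step should be strongly exothermic, since a cyclic diene would replace two pi bonds. It inferred an early transition state with both bonds still long. On the barrier the forecaster reasoned that a dipole deactivated by a carbonyl would meet an unactivated alkyne. It expected the lost orbital match and the counting from a preformed complex to raise the barrier somewhat.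

The answer now turns to the calculation, and what follows is electronic energy at ωB97M-V/def2-TZVP on geometries from B3LYP-D3(BJ)/def2-SVP in the gas phase, with each barrier counted from the complex of the two partners, wherever nothing else is named. The path has a single stage, and its saddle point has a single imaginary frequency of 497i cm-1. Of the stretching of the two forming bonds in the imaginary mode, C5-C1 makes up 59%. The step as a whole comes to a -44.2 kcal/mol reaction energy at ωB97M-V/def2-TZVP//B3LYP-D3(BJ)/def2-SVP in the gas phase, in electronic energy, between the minima at the two ends of the path. The climb from the complex comes out as a barrier of 23.4 kcal/mol at ωB97M-V/def2-TZVP//B3LYP-D3(BJ)/def2-SVP in the gas phase, in electronic energy, above the complex of the two partners. The blind forecast of 17.5 kcal/mol for the barrier in electronic energy above the complex of the two partners at ωB97M-V/def2-TZVP//B3LYP-D3(BJ)/def2-SVP in the gas phase lies 5.9 kcal/mol under the calculated value.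

The geometry of the forming bonds comes next. The optimised structure has C5-C1 at 1.49 Å at the product end of the path and C5-C1 at 2.20 Å at the transition state. The forecast of 2.22 Å for C5-C1 is 0.02 Å longer than the calculated value and counts as a hit. For the bond from N4 to C3, the calculation places N4-C3 at 1.43 Å at the product end of the path and N4-C3 at 2.27 Å at the transition state. The forecast of 2.58 Å for N4-C3 is 0.31 Å longer than the calculated value.

What remains is the look of the transition state. Among the frontier orbitals of the two partners, the gap from the HOMO of partner B to the LUMO of partner A at B3LYP-D3(BJ)/def2-SVP, 4.7 eV, is smaller than the gap from the HOMO of partner A to the LUMO of partner B at B3LYP-D3(BJ)/def2-SVP, 6.2 eV. The charges are IAO charges and the bond orders are of Wiberg's kind, in the IAO basis, at B3LYP-D3(BJ)/def2-SVP. On charge, partner A has given up 0.05 e of charge at the transition state, and partner B has taken up 0.05 e of charge at the transition state. Among the bonds already present in the partners, the computed structure has a C5-N8 bond order of 1.26 at the transition state, a C1-C3 bond order of 2.52 and an N8-N4 bond order of 2.28. For the two new bonds, the bond order of C5-C1 at the transition state, 0.32, and that of N4-C3, 0.28, are about the same. In terms of progress, C5-C1 stands at 31% of its change in bond order at the transition state, and N4-C3 stands at 25% of its change in bond order. The two forming bonds have made 28% of their change in bond order on average. The blind forecast that the transition state would be early holds: the saddle point is early.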